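The forecaster thought of charge on seeing these structures. You see the step here: `c1(Br)c(c(C[N:4](CCC[CH2:6][Br:8])[C@@H]2[C@@H](CNc3cc(O)c4c(cccc4)n3)CCC2)cc(Br)c1)OCC>>C1[CH2:6][N+:4](Cc2c(OCC)c(cc(c2)Br)Br)([C@H]2CCC[C@@H]2CNc2nc3ccccc3c(c2)O)CC1.[Br-:8]`. The change drawn is a displacement of bromide by an amine of the same chain, which closes a ring. Read the drawing with me. N4 carries a substituted benzyl group, a cyclopentane ring and a chain of four carbons, and Br8 sits on C6, the terminal carbon of that chain. In the product the nitrogen stands in a five-membered ring with a positive formal charge, beside a bromide anion.

So what worried the forecaster? The forecaster reasoned that two neutral groups would become a cation and an anion. It concluded that this separation of charge would go unrewarded in the gas phase and would cost energy.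

What should pull the other way? The forecaster argued that the fully alkylated nitrogen would be a polarisable nucleophile. It judged bromide a good leaving group and expected the carbon-bromine bond to be weak. It thought the methylene at C6 would offer easy access to the nitrogen. It also thought the side arm and the large aromatic surfaces might polarise around the developing ion pair. The forecaster concluded that these effects would balance, and it guessed a figure for the barrier.

And the transition state? The forecaster reasoned that unrewarded charge separation in the gas phase would leave C6-Br8 well stretched. It expected N4-C6 to be fairly short at the transition state and clearly longer than in the product.

Now you turn to the calculation. The origin of both geometries and energies is the neural network potential OrbMol v2. Counting starts at the starting minimum, with gas-phase electronic energy.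

How high is the climb? The calculation shows a 23.6 kcal/mol barrier. The blind guess of 22.0 kcal/mol for the barrier lay 1.6 kcal/mol too low. The step as a whole comes with a 1.2 kcal/mol reaction energy from one end of the path to the other, with the products still together as an ion pair. The barrier is that of a single starting conformer.

How far have the two bonds changed at the top? GFN2-xTB yielded the Wiberg bond orders. The calculation finds N4-C6 with a bond order of 0.28 in the transition state, set beside C6-Br8 with a bond order of 0.59.

Now the bond to bromine. The optimised structures have C6-Br8 of length 1.95 Å in the path's first minimum and a C6-Br8 distance of 2.48 Å at the saddle point. The guess of 2.55 Å for C6-Br8 turned out 0.07 Å too long.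

What about the bond between nitrogen and carbon? The computed structures give N4-C6 of length 1.52 Å at the product end and an N4-C6 distance of 2.11 Å at the saddle point. The guess of 2.05 Å for N4-C6 proved 0.06 Å too short. The potential approximates ωB97M-V in def2-TZVPD. The uphill reaction energy belongs to the gas phase. A polar solvent stabilises the ammonium and bromide ions, and there such a ring closure runs downhill.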